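Begin with what the forecaster could see. It had the structures, the bonds that change, the level and the medium, and you get the same view of the reaction as drawn: `C=[CH:3][O:1][N:8](C)[NH2:9]>>C[N:8]=[O:1].C=[CH:3][NH2:9]`. What can you read off this? O1 is bonded to the vinyl carbon C3 and to N8, and N8 carries a methyl group and the amino nitrogen N9. On the right stand two molecules, one with a nitrogen-oxygen double bond and one with the amino nitrogen on C3. Which bonds change? N9-C3 forms, C3-O1 and N8-N9 break, and N8-O1 rises to a double bond. At the transition state the reacting atoms form a ring of four atoms, namely C3, O1, N8 and N9. What could the forecaster not see? It had no energy, no length and no charge from the calculation.

So what did it make of these structures? The forecaster reasoned that closing a ring of four atoms would cost energy. It argued that the weak nitrogen-nitrogen and nitrogen-oxygen bonds should pay some of that back. It expected the products to lie well below the reactant. The forecaster inferred one figure for the barrier from that balance. The forecaster reasoned that such a drop should put the transition state roughly midway. It concluded that the position would be central. It pictured both N8-N9 and N9-C3 as stretched at that point. The forecaster expected the breaking of N8-N9 and C3-O1 to run slightly ahead of the new bond.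

Now take the calculation, one question at a time. You need the convention for energies here: unless something else is named, an energy here is an electronic energy at M06-2X/def2-TZVP on geometries from B3LYP-D3(BJ)/def2-SVP in the gas phase, and a barrier is counted from the minimum at the reactant end of the path. How high is the climb? In the calculation, with the saddle point and the minima on both sides kept as optimised at B3LYP-D3(BJ)/def2-SVP, the barrier in electronic energy above the minimum at the reactant end of the path in the gas phase comes to 61.7 kcal/mol at B3LYP-D3(BJ)/def2-SVP, 58.8 kcal/mol at ωB97M-V/def2-TZVP and 60.3 kcal/mol at M06-2X/def2-TZVP. The blind forecast of 38.0 kcal/mol for the barrier in electronic energy above the minimum at the reactant end of the path at M06-2X/def2-TZVP//B3LYP-D3(BJ)/def2-SVP in the gas phase came out 22.3 kcal/mol too low. And the overall balance of the step? The calculation arrives at a reaction energy of -0.6 kcal/mol in electronic energy between the minima at the two ends of the path at M06-2X/def2-TZVP//B3LYP-D3(BJ)/def2-SVP in the gas phase. At this level, and for these minima, the products lie higher than the forecaster expected.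

What about the saddle point itself? The optimised structure has a single imaginary frequency of 553i cm-1. Keep your eye on the new bond: the path finishes with N9-C3 at 1.39 Å at the product end of the path, and the saddle point has N9-C3 at 1.63 Å at the transition state. The forecast of 2.05 Å for N9-C3 came out 0.42 Å too long. Now N8-N9: the path opens with N8-N9 at 1.39 Å at the reactant end of the path, and the saddle point has N8-N9 at 1.45 Å at the transition state. The forecast of 1.95 Å for N8-N9 came out 0.50 Å too long. For the remaining bond you find C3-O1 at 1.36 Å at the reactant end of the path, then C3-O1 at 1.73 Å at the transition state.

What moves as the structure crosses the saddle point? Of the stretching of the three forming and breaking bonds in the imaginary mode, C3-O1 makes up 52%. Of the stretching of the three forming and breaking bonds in the imaginary mode, N9-C3 makes up 44%. Of the stretching of the three forming and breaking bonds in the imaginary mode, N8-N9 makes up 5%.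

For the electrons you need one more convention: charges are IAO charges and bond orders are Wiberg bond orders in the IAO basis, at B3LYP-D3(BJ)/def2-SVP. Compare oxygen at the two points, and you have -0.28 e on O1 at the reactant end of the path beside -0.47 e on O1 at the transition state. The amino nitrogen shows -0.43 e on N9 at the reactant end of the path beside -0.17 e on N9 at the transition state. Turn to the bonds at the saddle point: the bond order of C3-O1 at the transition state, 0.54, is smaller than that of N8-N9, 0.96. Next to these stands N8-O1 with a bond order of 0.99 at the transition state.

How far has each bond come? N9-C3 has made 61% of its change in bond order, and C3-O1 has made 49% of its change in bond order. For the third bond, N8-N9 has made 10% of its change in bond order. By this measure, the forecast that the breaking of N8-N9 and C3-O1 would run slightly ahead of the new bond does not hold. On average the three forming and breaking bonds stand at 40% of their change in bond order. And the sequence? Along the path N8-N9 lags behind N9-C3, and along the path N8-N9 lags behind C3-O1. Along the path the bonds change in one stage. The blind forecast that the transition state would be central does not hold: the transition state is early.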